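On seeing `C/[CH:5]=[C:9](/C)N` beside `[H]/[N:1]=[CH:2]\C`, the forecaster thought of a four-membered ring closing from two double bonds. It reasoned that an even closure of both new bonds would be unfavourable, and it expected a lopsided and polar transition state.

What do the drawn structures require? C5-C2 forms and C9-N1 forms. C9-C5 drops to a single bond, and C2-N1 drops to a single bond. The product `C[C@H:2]1[NH:1][C@@:9](C)(N)[C@H:5]1C` is a ring of four atoms, three carbons and one nitrogen, with an amino group and a methyl group on C9.

Which end of each partner would react? The forecaster reasoned that the amino group on C9 would push electron density onto C5. It thought that C5 should be the nucleophilic carbon and that C2 should be the electrophilic carbon of the other partner. It expected positive character to gather at C9 and negative character at N1.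

Where would the highest point lie? The forecaster argued that separating charge should be costly with nothing around to stabilise it. It reasoned that the charged ends would have to stay close to each other. It therefore expected C5-C2 to stand only slightly above a normal single-bond length at the top, and it expected C9-N1 to be much longer and only beginning to close.

How high would the climb be? The forecaster reasoned that two pi bonds would be given up while a small ring is built and charge is separated. It thought that the amino group should help at the cationic centre. It guessed a high barrier on these counts.

How would the transition state look overall? The forecaster judged that one nearly complete bond and two strongly pyramidalised partners should make it late, and it thought that a reaction close to thermoneutral with a high barrier would point the same way.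

The energies are electronic energies at B3LYP-D3/TZVP in the gas phase, each side as the set optimised it, each molecule on its own: the energies and the saddle point come from the RGD1 data set, which assigned the saddle point to this reaction with a trained classifier and reports no path followed from it at a DFT level. Ours are the bond orders (Wiberg, IAO basis) and the IAO charges, at B3LYP-D3(BJ)/def2-SVP on the set's geometries.

How close are the carbon ends at the saddle point, where the reacting atoms form a ring of four atoms? The optimised structure has a C5-C2 distance of 1.80 Å at the transition state. On this carbon-carbon contact, the forecast of 1.65 Å for C5-C2 was 0.15 Å too short, which counts as a hit.

And the other closing contact? The same structure shows a C9-N1 distance of 2.41 Å. The forecast of 2.40 Å for C9-N1 was 0.01 Å too short, which counts as a hit.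

What do the bond orders say of the two former double bonds? The calculation finds a bond order of 1.09 for C9-C5 and a bond order of 1.26 for C2-N1.

How high is the saddle point? The computed energies give a barrier of 47.0 kcal/mol above the separate reactants. For the height of the climb, the blind forecast of 38.0 kcal/mol for the barrier was 9.0 kcal/mol too low.

What does the product side look like in energy? The ring closure comes with a reaction energy of -7.6 kcal/mol. The way back has a reverse barrier of 54.6 kcal/mol above the product.

How far has each new bond come? In shares of the change in bond order, C5-C2 has made 65% of its change in bond order at the transition state, and C9-N1 has made 17% of its change in bond order. On average the two forming bonds stand at 41% of their change in bond order. Regarding the position of the saddle point between the two sides, the blind forecast that the transition state would be late does not hold: the saddle point is central.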